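On seeing the structures, the forecaster thought of a cycloaddition in which both new bonds would close a ring through a single transition state. It reasoned that the nitrogen-nitrogen-carbon unit of one molecule would add across the triple bond of the other.

Who is who has to be settled before anything else. As the structures are drawn, partner A is `[CH2:3]=[N+:2](C)[N-:7]C(=O)OC`, which bears N2, C3 and N7, and partner B is `C[C:1]#[C:8]OC`, which bears C1 and C8. In partner A the positively charged N2 stands between the methylene carbon C3 and the negatively charged N7, and N7 bears a methyl ester group. In partner B the triple bond joins C1, which bears a methyl group, and C8, which bears a methoxy group. C3-C1 forms and N7-C8 forms, and the product `COC(=O)N1C(OC)=C(C)CN1C` holds a five-membered ring.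

Which of the two bonds would be shorter at the saddle point? The forecaster reasoned that the methoxy group on C8 would push electron density toward C1. It thought that the ester group on N7 would draw off the negative charge and leave the methylene end of the other molecule open to attack. The forecaster concluded that the filled orbital of the alkyne and the empty orbital of its counterpart would carry the main interaction, and that the carbon-carbon contact should therefore be the tighter one. The nitrogen-carbon contact was expected to stay clearly longer, since the forecaster judged the nitrogen to be tied up with its ester and the oxygen on the alkyne carbon to repel the incoming lone pair.

How high would the climb be? The forecaster argued that the acyl group on nitrogen should make its molecule somewhat sluggish, and that an alkyne would have to pay for bending at both ends. It reasoned that the pairing of the two reacting carbon ends would compensate for part of this. It also expected that counting from the complex of the two molecules would add a cost in free energy.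

Where on the path would the saddle point lie? The forecaster pictured one bond partly made and the other at its very start, and it guessed a central transition state on those grounds.

Now the optimised saddle point, beginning with the carbon-carbon distance. The geometry has C3-C1 at 2.15 Å at the transition state. The forecast of 2.15 Å for C3-C1 was exactly right, which counts as a hit.

The second contact is the one from nitrogen to the alkyne carbon that bears the methoxy group. Here the structure shows N7-C8 at 2.59 Å. On this distance, the forecast of 2.60 Å for N7-C8 was 0.01 Å too long, which counts as a hit.

How far have the bonds come by that point? A convention is needed for the answer: bond orders are Wiberg bond orders in the IAO basis and charges are IAO charges, at B3LYP-D3(BJ)/def2-SVP. By this measure C3-C1 has covered 34% of the way to its product bond order at the transition state, and N7-C8 has covered 14% of the way to its product bond order. Over both, the two forming bonds have made 24% of their change in bond order on average. As for the place of the saddle point on the path, the blind forecast that the transition state would be central does not hold: the saddle point is early.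

What remains is the height. The convention for energies comes with it: what follows is free energy (low modes after Grimme, 1 atm) at ωB97M-V/def2-TZVP on geometries from B3LYP-D3(BJ)/def2-SVP in the gas phase wherever nothing else is named, with each barrier counted from the complex of the two partners. The calculation finds a barrier in free energy (low modes after Grimme, 1 atm) above the complex of the two partners at ωB97M-V/def2-TZVP//B3LYP-D3(BJ)/def2-SVP in the gas phase that comes to 16.2 kcal/mol. Against that number, the blind forecast of 22.0 kcal/mol for the barrier in free energy (low modes after Grimme, 1 atm) above the complex of the two partners at ωB97M-V/def2-TZVP//B3LYP-D3(BJ)/def2-SVP in the gas phase was 5.8 kcal/mol too high.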